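Start with the two molecules as drawn. The first, `[CH:7]#[N+:6][NH-:9]`, is a chain of three atoms: C7 carries one hydrogen, N6 in the middle carries the formal positive charge, and N9 carries one hydrogen and the formal negative charge. The second, `O=C(C(F)(F)F)[CH:4]=[CH2:8]`, has a double bond between C4 and C8. C4 bears the trifluoroacetyl group and one hydrogen, while C8 is a methylene end. Apart from hydrogen, that trifluoroacetyl group is the only group on the four atoms that must bond.

Which bonds can form? The ends of the chain must meet the ends of the double bond, and this can happen in two ways. On the path named substituted carbon at nitrogen, C7-C8 forms and N9-C4 forms, and the product is `O=C([C@@H:4]1[CH2:8][CH:7]=[N:6][NH:9]1)C(F)(F)F`. On the path named substituted carbon at carbon, C7-C4 forms and N9-C8 forms, and the product is `O=C([C@H]1C=NNC1)C(F)(F)F`. On each path the reacting atoms form a ring of five atoms at the transition state, with the trifluoroacetyl carbonyl group s-cis to the reacting C4-C8 double bond.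

Which path should have the lower barrier, judging from the structures alone? The forecaster expected that the trifluoroacetyl group would pull electron density out of the double bond. It reasoned that the chain would then act as the donor and the alkene as the acceptor. The forecaster thought that C7 would be the nucleophilic end of the chain and that C8 would be the electrophilic carbon. The forecaster argued that the substituted carbon at nitrogen path would bring this best donor atom onto this best acceptor carbon. It reasoned that the rival path would force C7 onto a deactivated C4 and would leave the weaker nitrogen end to engage C8. The forecaster expected that the substituted carbon at nitrogen path would have the lower barrier, and it guessed a size for the gap between the two.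

Energies are given in electronic energy at ωB97M-V/def2-TZVP//B3LYP-D3(BJ)/def2-SVP in the gas phase, unless something else is named, and a barrier is counted from the separated molecules. As for the two barriers, the blind forecast that the substituted carbon at nitrogen path would have the lower barrier holds: the barrier in electronic energy above the separated molecules at ωB97M-V/def2-TZVP//B3LYP-D3(BJ)/def2-SVP in the gas phase on the substituted carbon at nitrogen path, -0.8 kcal/mol, is lower than that on the substituted carbon at carbon path, 0.3 kcal/mol. The blind forecast of 3.0 kcal/mol for the gap by which the substituted carbon at nitrogen path would lie below the other, both barriers taken in electronic energy above the separated molecules at ωB97M-V/def2-TZVP//B3LYP-D3(BJ)/def2-SVP in the gas phase, came out 1.9 kcal/mol too large, which counts as a hit.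

What does this come to for the pair of paths? The barrier in electronic energy above the separated molecules at ωB97M-V/def2-TZVP//B3LYP-D3(BJ)/def2-SVP in the gas phase of the substituted carbon at carbon path lies 1.1 kcal/mol above that of the substituted carbon at nitrogen path. The substituted carbon at nitrogen path is favoured over the substituted carbon at carbon path, of the paths computed.

What of the two products, set against the starting molecules? The reaction energy in electronic energy between the separate, relaxed molecules of the two sides at ωB97M-V/def2-TZVP//B3LYP-D3(BJ)/def2-SVP in the gas phase on the substituted carbon at nitrogen path, -66.5 kcal/mol, is lower than that on the substituted carbon at carbon path, -65.4 kcal/mol.

What do the two transition states look like? The calculation finds C7-C8 at 2.25 Å and N9-C4 at 2.65 Å at the transition state of the substituted carbon at nitrogen path. Beside it stands C7-C4 at 2.47 Å and N9-C8 at 2.20 Å at the transition state of the substituted carbon at carbon path.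

Bond orders come next. The bond orders are of Wiberg's kind, in the IAO basis, at B3LYP-D3(BJ)/def2-SVP. The mean share of their change in bond order that the two forming bonds have made at the transition state of the substituted carbon at nitrogen path, 19%, is smaller than that at the transition state of the substituted carbon at carbon path, 25%. The transition state is early in both paths. On the balance between the two forming bonds, the synchronicity at the transition state of the substituted carbon at carbon path, 0.77, is larger than that at the transition state of the substituted carbon at nitrogen path, 0.62.

One further comparison of the two paths remains. The barrier in electronic energy above the separated molecules at B3LYP-D3(BJ)/def2-SVP in the gas phase on the substituted carbon at carbon path, -3.3 kcal/mol, is higher than that on the substituted carbon at nitrogen path, -5.5 kcal/mol.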